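I start with the drawing: `C[C:8]1(C)[C:1](c2cccc(C#N)c2)=[CH:9][CH2:4][S:3]1(=O)=O>>C[C:8](C)=[C:1](c1cccc(C#N)c1)[CH:9]=[CH2:4].O=[S:3]=O`. I read the groups on the reacting atoms. S3 carries two oxygens and has two carbon neighbours, C8 and C4. C8 carries two methyl groups. C4 is a methylene carbon. C1 is bonded to C8 and carries an aryl ring with a cyano group on it. C9 bears one hydrogen and stands double-bonded to C1. The ring holds five atoms: S3, C8, C1, C9 and C4.

Now I ask what must change. Two bonds break, C8-S3 and C4-S3. S3 leaves with its two oxygens. C8-C1 rises to a double bond, C9-C4 rises to a double bond, and C1-C9 drops to a single bond.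

The step drawn here, read from left to right, is a cheletropic loss of sulfur dioxide from a 3-sulfolene to a diene.

I fix my structures. The saddle point and the minima on both sides are optimised at B3LYP-D3(BJ)/def2-SVP in the gas phase. Every other level is a single point on those geometries. Two questions are open. How high is the barrier? How far does that number differ from one level to another?

I fix the convention as well: energies are given in electronic energy at B3LYP-D3(BJ)/def2-SVP in the gas phase and a barrier is counted from the reactant at its lowest located minimum, unless something else is named.

I take the shifts one at a time, and I change the basis set alone to begin with. Set against B3LYP-D3(BJ)/def2-SVP, B3LYP-D3(BJ)/6-31G(d)//B3LYP-D3(BJ)/def2-SVP raises the barrier, counted from the reactant at its lowest located minimum, by 2.6 kcal/mol; both barriers are in electronic energy in the gas phase.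

Now I change the functional and keep that basis set. Set against B3LYP-D3(BJ)/def2-SVP, M06-2X/6-31G(d)//B3LYP-D3(BJ)/def2-SVP raises the barrier, counted from the reactant at its lowest located minimum, by 10.2 kcal/mol; both barriers are in electronic energy in the gas phase.

I keep that functional and change the basis set again. Set against B3LYP-D3(BJ)/def2-SVP, M06-2X/def2-TZVP//B3LYP-D3(BJ)/def2-SVP raises the barrier, counted from the reactant at its lowest located minimum, by 11.5 kcal/mol; both barriers are in electronic energy in the gas phase.

Two further functionals remain, both on that last basis set. I take the one with the V in its name. Set against B3LYP-D3(BJ)/def2-SVP, ωB97M-V/def2-TZVP//B3LYP-D3(BJ)/def2-SVP raises the barrier, counted from the reactant at its lowest located minimum, by 13.5 kcal/mol; both barriers are in electronic energy in the gas phase.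

Then I take the one with the D in its name. Set against B3LYP-D3(BJ)/def2-SVP, ωB97X-D/def2-TZVP//B3LYP-D3(BJ)/def2-SVP raises the barrier, counted from the reactant at its lowest located minimum, by 13.6 kcal/mol; both barriers are in electronic energy in the gas phase.

Those are the shifts. What are the barriers themselves? I write them down in the same order. Level after level on the same structures (the saddle point and the minima on both sides, from B3LYP-D3(BJ)/def2-SVP), the barrier in electronic energy above the reactant at its lowest located minimum in the gas phase reads 21.5 kcal/mol at B3LYP-D3(BJ)/def2-SVP, 24.1 kcal/mol at B3LYP-D3(BJ)/6-31G(d), 31.7 kcal/mol at M06-2X/6-31G(d), 33.0 kcal/mol at M06-2X/def2-TZVP, 35.0 kcal/mol at ωB97M-V/def2-TZVP and 35.1 kcal/mol at ωB97X-D/def2-TZVP.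

One question is left. What reaction energy goes with each level? I keep the same order here too.

I begin with an 11.2 kcal/mol reaction energy at B3LYP-D3(BJ)/def2-SVP in the gas phase, in electronic energy, between the separate, relaxed molecules of the two sides. Next comes a 13.6 kcal/mol reaction energy at B3LYP-D3(BJ)/6-31G(d)//B3LYP-D3(BJ)/def2-SVP in the gas phase, in electronic energy, between the separate, relaxed molecules of the two sides. Then I note an 18.1 kcal/mol reaction energy at M06-2X/6-31G(d)//B3LYP-D3(BJ)/def2-SVP in the gas phase, in electronic energy, between the separate, relaxed molecules of the two sides. The calculation continues with a 17.6 kcal/mol reaction energy at M06-2X/def2-TZVP//B3LYP-D3(BJ)/def2-SVP in the gas phase, in electronic energy, between the separate, relaxed molecules of the two sides. I write down an 18.1 kcal/mol reaction energy at ωB97M-V/def2-TZVP//B3LYP-D3(BJ)/def2-SVP in the gas phase, in electronic energy, between the separate, relaxed molecules of the two sides. My final entry is a 16.9 kcal/mol reaction energy at ωB97X-D/def2-TZVP//B3LYP-D3(BJ)/def2-SVP in the gas phase, in electronic energy, between the separate, relaxed molecules of the two sides.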